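The reactant `C[C:3]1(N)[C:6](=O)[O:5][CH2:4]1` is a four-membered cyclic ester. C3 is a quaternary ring carbon that bears a methyl group and an amino group; on one side it is bonded to the carbonyl carbon C6, on the other to the methylene carbon C4. The ring oxygen O5 links C4 and C6, and C6 carries the exocyclic carbonyl oxygen as well. The products are the amino-substituted alkene `C[C:3](N)=[CH2:4]` and carbon dioxide, `O=[C:6]=[O:5]`. Comparing the two sides of the equation shows what has to happen. C3-C6 breaks and C4-O5 breaks, so the molecule is divided into two fragments. C3-C4, a single bond in the reactant, rises to a double bond in the alkene, and C6-O5 rises to a double bond in carbon dioxide. Methyl and amino groups stay on C3 throughout, and the exocyclic oxygen stays on C6. At the saddle point the reacting atoms C3, C4, O5 and C6 form a ring of four atoms, so all four changes belong to the same step.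

Two bonds are given up and two gain order, and the drawn structures alone put no figure on the balance. How high is the barrier of this fragmentation, and how does the energy of the two fragments compare with that of the reactant? And by how much does each answer depend on the level at which the energy is evaluated? The saddle point and the minima on both sides of it were optimised at B3LYP-D3(BJ)/def2-SVP; any other level enters as a single-point energy on those structures. A convention is needed for the energies: what follows is electronic energy at B3LYP-D3(BJ)/def2-SVP in the gas phase wherever nothing else is named, with each barrier counted from the minimum at the reactant end of the path. For the splitting of the ring the calculation finds a 42.7 kcal/mol barrier in electronic energy above the minimum at the reactant end of the path at B3LYP-D3(BJ)/def2-SVP in the gas phase. The fragments are reached with a reaction energy in electronic energy between the minima at the two ends of the path at B3LYP-D3(BJ)/def2-SVP in the gas phase that comes to -24.8 kcal/mol. The same functional and basis set with the dispersion term left out come next, with a 43.3 kcal/mol barrier in electronic energy above the minimum at the reactant end of the path at B3LYP/def2-SVP//B3LYP-D3(BJ)/def2-SVP in the gas phase. On the part of that term, at B3LYP-D3(BJ)/def2-SVP, in electronic energy, the D3(BJ) dispersion term moves the barrier, counted from the minimum at the reactant end of the path, by 0.6 kcal/mol, which counts as about the same. The fragmentation has a reaction energy in electronic energy between the minima at the two ends of the path at B3LYP/def2-SVP//B3LYP-D3(BJ)/def2-SVP in the gas phase that comes to -25.5 kcal/mol. The remaining level differs in both functional and basis set, and it yields a 46.8 kcal/mol barrier in electronic energy above the minimum at the reactant end of the path at ωB97M-V/def2-TZVP//B3LYP-D3(BJ)/def2-SVP in the gas phase. The products are found with a reaction energy in electronic energy between the minima at the two ends of the path at ωB97M-V/def2-TZVP//B3LYP-D3(BJ)/def2-SVP in the gas phase that comes to -22.2 kcal/mol. Set against the level of the geometry, going from B3LYP-D3(BJ)/def2-SVP to ωB97M-V/def2-TZVP//B3LYP-D3(BJ)/def2-SVP, in electronic energy in the gas phase, raises the barrier, counted from the minimum at the reactant end of the path, by 4.1 kcal/mol.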